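In `N#Cc1ccc([C:9]2=[CH:2][CH:5]=[CH:1][C@@H:3]2[SiH3:6])cc1>>N#Cc1ccc([C@@:9]2([SiH3:6])[CH:2]=[CH:5][CH:1]=[CH:3]2)cc1`, Si6-C9 has to form and Si6-C3 has to break. On the left the silyl group stands on C3, a ring carbon that also holds a hydrogen; on the right it stands on C9, the ring carbon that carries the cyanophenyl group. C3 and C9 are neighbours in a five-membered ring, and that ring stays whole from one side to the other. The double bonds of the ring change place as well: C3-C1 rises to a double bond and C2-C5 rises to a double bond, while C9-C2 drops to a single bond and C5-C1 drops to a single bond. The benzene ring and the cyano group opposite its point of attachment keep every bond they have.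

The step drawn here, read from left to right, is a [1,5]-sigmatropic shift of a silyl group around a cyclopentadiene ring.

On which structures do the energies of this step rest? The saddle point and the minima on both sides were optimised at B3LYP-D3(BJ)/def2-SVP in gas phase, and that level is the geometry's own. Every other level below is a single point on those geometries.

How high does the saddle point stand above the reactant at the geometry's own level? Barriers are counted from the reactant at its lowest located minimum; unless something else is named they are given in electronic energy, in the gas phase, at B3LYP-D3(BJ)/def2-SVP. For this step the calculation arrives at a barrier in electronic energy above the reactant at its lowest located minimum at B3LYP-D3(BJ)/def2-SVP in the gas phase that comes to 17.4 kcal/mol.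

What do the other levels give for this saddle point? Three levels remain, all with one and the same functional, and they differ from each other in basis set. The level that keeps the basis set of the geometry brings a barrier in electronic energy above the reactant at its lowest located minimum at ωB97X-D/def2-SVP//B3LYP-D3(BJ)/def2-SVP in the gas phase that comes to 16.7 kcal/mol. The next level in the row brings a barrier in electronic energy above the reactant at its lowest located minimum at ωB97X-D/6-311+G(d,p)//B3LYP-D3(BJ)/def2-SVP in the gas phase that comes to 16.7 kcal/mol. The last level in the row brings a barrier in electronic energy above the reactant at its lowest located minimum at ωB97X-D/def2-TZVP//B3LYP-D3(BJ)/def2-SVP in the gas phase that comes to 16.2 kcal/mol.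

And the two minima: what energy separates the relaxed reactant from the relaxed product at each level? In the same order, the calculation opens with a reaction energy of 7.9 kcal/mol in electronic energy between the separate, relaxed molecules of the two sides at B3LYP-D3(BJ)/def2-SVP in the gas phase. Next comes a reaction energy of 6.9 kcal/mol in electronic energy between the separate, relaxed molecules of the two sides at ωB97X-D/def2-SVP//B3LYP-D3(BJ)/def2-SVP in the gas phase. Then comes a reaction energy of 6.3 kcal/mol in electronic energy between the separate, relaxed molecules of the two sides at ωB97X-D/6-311+G(d,p)//B3LYP-D3(BJ)/def2-SVP in the gas phase. The row closes with a reaction energy of 6.6 kcal/mol in electronic energy between the separate, relaxed molecules of the two sides at ωB97X-D/def2-TZVP//B3LYP-D3(BJ)/def2-SVP in the gas phase.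

Which way, and by how much, does each of the three levels stand from the barrier at the geometry's own level? For the opening level of the row, going from B3LYP-D3(BJ)/def2-SVP to ωB97X-D/def2-SVP//B3LYP-D3(BJ)/def2-SVP, in electronic energy in the gas phase, moves the barrier, counted from the reactant at its lowest located minimum, by 0.7 kcal/mol, which counts as about the same. For the next, going from B3LYP-D3(BJ)/def2-SVP to ωB97X-D/6-311+G(d,p)//B3LYP-D3(BJ)/def2-SVP, in electronic energy in the gas phase, moves the barrier, counted from the reactant at its lowest located minimum, by 0.7 kcal/mol, which counts as about the same. For the last, going from B3LYP-D3(BJ)/def2-SVP to ωB97X-D/def2-TZVP//B3LYP-D3(BJ)/def2-SVP, in electronic energy in the gas phase, lowers the barrier, counted from the reactant at its lowest located minimum, by 1.2 kcal/mol.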